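Which groups sit on the reacting atoms of `COC(=O)[C:2](C#N)=[N+:8]=[N-:4].CCS(=O)(=O)[C:9]#[N:3]>>CCS(=O)(=O)[C:9]1=[N:3][N:4]=[N:8][C@@:2]1(C#N)C(=O)OC`?

As drawn, from left to right, this step is a 1,3-dipolar cycloaddition of a diazo compound to a nitrile.

What does each reactant bring? The diazo compound, `COC(=O)[C:2](C#N)=[N+:8]=[N-:4]`, has a carbon, C2, that carries a cyano group and a methyl ester group and is doubly bonded to N8. N8 bears the formal positive charge and is doubly bonded to the terminal nitrogen, N4, which bears the formal negative charge. The nitrile, `CCS(=O)(=O)[C:9]#[N:3]`, has its carbon, C9, triply bonded to N3 and singly bonded to the sulfur of an ethylsulfonyl group.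

What stands on the product side? There is one molecule, `CCS(=O)(=O)[C:9]1=[N:3][N:4]=[N:8][C@@:2]1(C#N)C(=O)OC`. It contains a ring of five atoms, two carbons and three nitrogens, in the sequence C2, N8, N4, N3, C9.

Which bonds are new? Two bonds form. C2-C9 joins the substituted carbon of the diazo compound to the nitrile carbon, and N4-N3 joins the terminal nitrogen of the diazo compound to the nitrile nitrogen.

Which bonds are gone? Between the labelled atoms, no link is lost. C2-N8 drops to a single bond, and C9-N3, triple in the nitrile, is a double bond in the product. The formal charges on N8 and N4 are absent from the product.

What does C2 look like in the product? It has four neighbours: the cyano carbon, the ester carbon, N8 and C9. The product is drawn with a specified configuration at this carbon.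

Both levels are run on one set of geometries, from B3LYP-D3(BJ)/def2-SVP; reaction energies are differences between the separate, relaxed molecules of the two sides; electronic energies in the gas phase are used throughout.

At B3LYP-D3(BJ)/def2-SVP this step's reaction energy is -4.3 kcal/mol; at ωB97M-V/def2-TZVP it is -4.6 kcal/mol: a shift of -0.3 kcal/mol.

Over 63 counted steps of this class, the shift has a median of -2.8 kcal/mol, eight of ten from -4.2 kcal/mol to -0.4 kcal/mol; this step, one of those counted, lies over that span.

For a further step of this class, take 2.8 kcal/mol off the value at B3LYP-D3(BJ)/def2-SVP, and the result estimates that step's reaction energy at ωB97M-V/def2-TZVP, with a margin of 2.4 kcal/mol, that span's farthest reach from its median; it is the shift's spread that the margin measures: how near either level comes to the true value is another matter.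

Worked on this step, -4.3 kcal/mol less 2.8 kcal/mol makes -7.1 kcal/mol; the calculation at ωB97M-V/def2-TZVP has -4.6 kcal/mol; the difference, 2.5 kcal/mol, is outside the margin.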